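Groups first. In `[CH2:2]=[C:5](Cl)[CH2:4][O:6][C:9](=[NH:7])C(F)(F)F`, C9 carries the trifluoromethyl group, a double bond to N7 and a single bond to O6. From O6 the chain runs to the methylene carbon C4 and on to C5, which carries the chlorine. C5 has a double bond to the terminal methylene carbon C2. N7 carries one hydrogen. That puts the trifluoromethyl group on the middle atom of one three-atom unit (O6, C9, N7) and the chlorine on the middle atom of the other (C4, C5, C2).

The product is `[CH2:4]=[C:5](Cl)[CH2:2][NH:7][C:9](=[O:6])C(F)(F)F`: N7 now holds C2, C9 is a carbonyl carbon still joined to the trifluoromethyl group, and the chlorine stays on C5. Reading across the two drawings, N7-C2 forms and O6-C4 breaks. C9-O6 rises to a double bond and N7-C9 drops to a single bond. C4-C5 rises to a double bond and C5-C2 drops to a single bond. The reacting atoms C9, O6, C4, C5, C2 and N7 make up a ring of six atoms at the transition state, a chair.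

What should these groups do? The forecaster reasoned that the trifluoromethyl group on C9 would make O6-C4 a little easier to loosen and N7 a weaker nucleophile toward C2. The forecaster expected the chlorine on C5 to destabilise the partial positive charge on the allyl fragment and to slow the reaction somewhat. The forecaster judged that the barrier would be ordinary for a thermally driven rearrangement of this type. It reasoned that O6-C4 would run ahead of N7-C2 because the oxygen would be a good leaving partner and the nitrogen a weaker nucleophile. The forecaster argued that the favourable conversion of imidate into amide would place the transition state near the middle. It expected one continuous stage through a single saddle with no intermediate.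

Now the path itself, from the reactant end. Two conventions for my later self: unless something else is named, an energy here is an electronic energy at B3LYP-D3(BJ)/def2-SVP in the gas phase, and a barrier is counted from the minimum at the reactant end of the path. Also, the bond orders are of Wiberg's kind, in the IAO basis and the charges are IAO charges.

The two bonds to watch are N7-C2 and O6-C4. On the climb, 27% into the stretch of the path in which the bonds change, the electronic energy at B3LYP-D3(BJ)/def2-SVP in the gas phase stands at 31.3 kcal/mol above the minimum at the reactant end of the path; N7-C2 is 2.29 Å long (bond order 0.17), O6-C4 is 1.77 Å long (0.61).

How far along does the top lie? The transition state comes at 42% of the stretch of the path in which the bonds change.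

And how high is it? The saddle point has a barrier in electronic energy above the minimum at the reactant end of the path at B3LYP-D3(BJ)/def2-SVP in the gas phase that comes to 34.5 kcal/mol, next to a barrier in electronic energy above the minimum at the reactant end of the path at ωB97M-V/def2-TZVP//B3LYP-D3(BJ)/def2-SVP in the gas phase that comes to 38.7 kcal/mol.

On the height, the blind forecast of 28.0 kcal/mol for the barrier in electronic energy above the minimum at the reactant end of the path at B3LYP-D3(BJ)/def2-SVP in the gas phase was 6.5 kcal/mol too low.

The blind forecast that the transition state would be central holds: judged by how far the bond changes have come, the transition state is central.

Do N7-C2 and O6-C4 change together or one after the other? Each bond has its own midpoint to check: O6-C4 reaches half of its change at 39% of the stretch of the path in which the bonds change, and N7-C2 reaches half of its change at 54% of that stretch.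

The blind forecast that O6-C4 would change before N7-C2 along the path has the numbers leaning in its favour: they put O6-C4 ahead, though not by enough on every measure for a firm call.

Next, the profile as a whole. The forecast that the path would run in one stage holds: the path runs in one stage.

On the far side of the saddle, the same two bonds are worth one more look: 95% into the stretch of the path in which the bonds change, the electronic energy at B3LYP-D3(BJ)/def2-SVP in the gas phase stands at 7.6 kcal/mol above the minimum at the reactant end of the path; N7-C2 is 1.55 Å long (bond order 0.91), O6-C4 is 2.39 Å long (0.04).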